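Bonds to make and break, read off `c1ccc([CH:6]=[N+:4]=[N-:7])cc1.FC(F)(F)[C:2]#[N:5]>>FC(F)(F)[C:2]1=[N:5][N:7]=[N:4][C@@H:6]1c1ccccc1`: C6-C2 and N7-N5 form, and the drawing marks no bond as lost outright.

The step drawn here, read from left to right, is a 1,3-dipolar cycloaddition of a diazo compound to a nitrile.

The diazo compound is `[N-:7]=[N+:4]=[CH:6]c1ccccc1`, phenyldiazomethane. Its chain runs C6, N4, N7: C6 carries the phenyl ring and one hydrogen, N4 holds the formal plus charge, and the terminal N7 holds the formal minus charge. The nitrile is `[N:5]#[C:2]C(F)(F)F`, trifluoroacetonitrile, where C2 bears the trifluoromethyl group and is tied to N5 by a triple bond. Note which ends meet: the carbon end of the diazo chain, C6, goes to the nitrile carbon C2, and the nitrogen end, N7, goes to the nitrile nitrogen N5. C6-N4 drops to a single bond. C2-N5 drops from a triple to a double bond. At the saddle point the reacting atoms C6, C2, N5, N7 and N4 form a ring of five atoms.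

New in the product `FC(F)(F)[C:2]1=[N:5][N:7]=[N:4][C@@H:6]1c1ccccc1`: a five-membered ring of two carbons and three nitrogens, with both formal charges gone. C6 is now a stereocentre, bearing the phenyl ring, its hydrogen, N4 and C2, and it is drawn as one configuration.

The geometries come from B3LYP-D3(BJ)/def2-SVP; the barriers, electronic energies in the gas phase, count from the separated molecules. This step's barrier reads 13.5 kcal/mol at M06-2X/def2-TZVP and 11.4 kcal/mol at ωB97M-V/def2-TZVP, a move by -2.1 kcal/mol. That move has a median of -1.9 kcal/mol in its class (55 steps computed alike) and runs from -2.9 kcal/mol to -1.0 kcal/mol in eight of ten: this step lies inside that span. For a next step computed alike expect the barrier at ωB97M-V/def2-TZVP within 1.0 kcal/mol of its barrier at M06-2X/def2-TZVP plus the class's median: eight of ten or more of the counted steps lay inside. With nothing added this step's barrier at M06-2X/def2-TZVP lies 2.1 kcal/mol from the one at ωB97M-V/def2-TZVP; the class's median brings it to 11.6 kcal/mol, which is 0.2 kcal/mol off: within the allowance. The 55 steps counted include this step.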